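Let us write up the bonds for `[CH:3]#[N+:1][S-:6].C/[CH:5]=[N:9]/c1ccccc1>>C[C@@H:5]1[CH:3]=[N:1][S:6][N:9]1c1ccccc1`: C3-C5 forms and S6-N9 forms. No bond breaks outright. C5-N9 drops to a single bond, and C3-N1, drawn triple on the left, is drawn double on the right. In `[CH:3]#[N+:1][S-:6]` the carbon C3 carries one hydrogen, N1 holds the positive charge and S6 the negative one; in `C/[CH:5]=[N:9]/c1ccccc1` C5 carries a methyl group and N9 a phenyl group. The product `C[C@@H:5]1[CH:3]=[N:1][S:6][N:9]1c1ccccc1` is a five-membered ring of C5, C3, N1, S6 and N9.

The step drawn here, read from left to right, is a 1,3-dipolar cycloaddition of a nitrile sulfide to an imine. This way round is computed here as a rival to the other one; whether partners of these two kinds take it in an experiment is not said here.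

We locate the saddle point and the minima on both sides at B3LYP-D3(BJ)/def2-SVP, and every other level we look at is a single point on those geometries. How high does the saddle point stand above the separated molecules? How far does that number differ from one level to the next, and what becomes of the reaction energy?

Before any number goes on the board, one convention: unless something else is named, an energy here is an electronic energy at B3LYP-D3(BJ)/def2-SVP in the gas phase, and a barrier is counted from the separated molecules. For the climb, the level of the geometry itself gives a barrier of 9.6 kcal/mol in electronic energy above the separated molecules at B3LYP-D3(BJ)/def2-SVP in the gas phase. For the whole step we write down a reaction energy of -28.3 kcal/mol in electronic energy between the separate, relaxed molecules of the two sides at B3LYP-D3(BJ)/def2-SVP in the gas phase.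

Three levels on our list share one functional and differ in basis set, and we go through them one after another. The opening entry has a barrier of 15.0 kcal/mol in electronic energy above the separated molecules at ωB97X-D/def2-SVP//B3LYP-D3(BJ)/def2-SVP in the gas phase. Beside it stands a reaction energy of -33.8 kcal/mol in electronic energy between the separate, relaxed molecules of the two sides at ωB97X-D/def2-SVP//B3LYP-D3(BJ)/def2-SVP in the gas phase. Going from B3LYP-D3(BJ)/def2-SVP to ωB97X-D/def2-SVP//B3LYP-D3(BJ)/def2-SVP, in electronic energy in the gas phase, raises the barrier, counted from the separated molecules, by 5.4 kcal/mol.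

We turn to the next basis set and write a barrier of 17.6 kcal/mol in electronic energy above the separated molecules at ωB97X-D/def2-TZVP//B3LYP-D3(BJ)/def2-SVP in the gas phase. The step as a whole comes to a reaction energy of -32.3 kcal/mol in electronic energy between the separate, relaxed molecules of the two sides at ωB97X-D/def2-TZVP//B3LYP-D3(BJ)/def2-SVP in the gas phase. Going from B3LYP-D3(BJ)/def2-SVP to ωB97X-D/def2-TZVP//B3LYP-D3(BJ)/def2-SVP, in electronic energy in the gas phase, raises the barrier, counted from the separated molecules, by 8.0 kcal/mol.

The third basis set brings a barrier of 16.6 kcal/mol in electronic energy above the separated molecules at ωB97X-D/6-311+G(d,p)//B3LYP-D3(BJ)/def2-SVP in the gas phase. Alongside it we note a reaction energy of -30.2 kcal/mol in electronic energy between the separate, relaxed molecules of the two sides at ωB97X-D/6-311+G(d,p)//B3LYP-D3(BJ)/def2-SVP in the gas phase. Going from B3LYP-D3(BJ)/def2-SVP to ωB97X-D/6-311+G(d,p)//B3LYP-D3(BJ)/def2-SVP, in electronic energy in the gas phase, raises the barrier, counted from the separated molecules, by 7.0 kcal/mol.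

Now a different functional on that same basis set: here we have a barrier of 16.0 kcal/mol in electronic energy above the separated molecules at M06-2X/6-311+G(d,p)//B3LYP-D3(BJ)/def2-SVP in the gas phase. With it goes a reaction energy of -29.7 kcal/mol in electronic energy between the separate, relaxed molecules of the two sides at M06-2X/6-311+G(d,p)//B3LYP-D3(BJ)/def2-SVP in the gas phase. Going from B3LYP-D3(BJ)/def2-SVP to M06-2X/6-311+G(d,p)//B3LYP-D3(BJ)/def2-SVP, in electronic energy in the gas phase, raises the barrier, counted from the separated molecules, by 6.4 kcal/mol.

Our final level pairs a different functional again with the basis set of the second entry, and it supplies a barrier of 16.6 kcal/mol in electronic energy above the separated molecules at ωB97M-V/def2-TZVP//B3LYP-D3(BJ)/def2-SVP in the gas phase. We add a reaction energy of -35.4 kcal/mol in electronic energy between the separate, relaxed molecules of the two sides at ωB97M-V/def2-TZVP//B3LYP-D3(BJ)/def2-SVP in the gas phase. Going from B3LYP-D3(BJ)/def2-SVP to ωB97M-V/def2-TZVP//B3LYP-D3(BJ)/def2-SVP, in electronic energy in the gas phase, raises the barrier, counted from the separated molecules, by 7.0 kcal/mol.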